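`C[CH2:3][OH:8].COC(C[CH:2]=[O:1])OC>>C[CH:3]=[O:8].COC(C[CH2:2][OH:1])OC`

`C[CH2:3][OH:8].C1COC(C[CH:2]=[O:1])O1>>C[CH:3]=[O:8].C1COC(C[CH2:2][OH:1])O1`

As drawn, from left to right, either reaction is an uncatalysed transfer of two hydrogens from an alcohol to a carbonyl group.

The dimethoxymethyl member and the 1,3-dioxolan-2-yl member share the same alcohol, ethanol, and the same reacting atoms. In ethanol, C3 is the carbon that carries the oxygen O8, with H8 on O8 and H3 on C3. The partner in each case is an aldehyde, with C2 as the carbonyl carbon, doubly bonded to O1. Two bonds form, H3-C2 and H8-O1. Two bonds break, H3-C3 and O8-H8. C3-O8 rises to a double bond, and C2-O1 drops to a single bond.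

The one change lies further along the aldehyde chain. C2 carries a methylene carbon, and that methylene carries the varied group, which puts the group one carbon away from C2: on no reacting atom and next to none. In the dimethoxymethyl member, this group is a carbon bearing two separate methoxy groups. In the 1,3-dioxolan-2-yl member, that carbon has its two oxygens tied by a two-carbon bridge into a five-membered ring. The products of each reaction are acetaldehyde and a primary alcohol, with the varied group untouched on its chain.

The kind of energy and the medium stay the same throughout: electronic energy, in the gas phase; a barrier means, for both members, the height above the separated molecules; which barrier is the lower is said only for gaps over 1.0 kcal/mol; the geometries come from B3LYP-D3(BJ)/def2-SVP for both levels.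

At B3LYP/def2-SVP, the dimethoxymethyl member has a barrier of 24.0 kcal/mol and the 1,3-dioxolan-2-yl member one of 21.9 kcal/mol; the 1,3-dioxolan-2-yl member's is the lower by 2.1 kcal/mol.

At B3LYP-D3(BJ)/def2-SVP the barrier is 18.6 kcal/mol for the dimethoxymethyl member and 17.1 kcal/mol for the 1,3-dioxolan-2-yl member; the 1,3-dioxolan-2-yl member's is the lower by 1.5 kcal/mol.

The change from B3LYP/def2-SVP to B3LYP-D3(BJ)/def2-SVP moves the dimethoxymethyl member's barrier by -5.4 kcal/mol and the 1,3-dioxolan-2-yl member's by -4.8 kcal/mol; the gap, the 1,3-dioxolan-2-yl member's barrier less the dimethoxymethyl member's, goes from -2.1 kcal/mol to -1.5 kcal/mol: a move of 0.6 kcal/mol.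

Over 251 counted pairs, made of 227 reactions of this class, by size, the median move is 5.2 kcal/mol for a barrier and 0.6 kcal/mol for a gap, and eight gaps of ten move by 1.2 kcal/mol or less; 145 of the pairs have a gap that is called at B3LYP/def2-SVP: at B3LYP-D3(BJ)/def2-SVP the order is kept in 110 of these, turned round in none and too close to call in 35; the count takes in this pair too.

Should a further pair of this class come up, what the gap is at B3LYP/def2-SVP serves as the estimate at B3LYP-D3(BJ)/def2-SVP, and eight of ten stay within 1.2 kcal/mol of that; the barriers themselves move at least twice as far: 5.2 kcal/mol in the median against 0.6 kcal/mol; how true either level is lies outside these numbers.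

With 0.6 kcal/mol, the move of this pair's gap lies within the allowance of 1.2 kcal/mol; the order of the two holds, with the 1,3-dioxolan-2-yl member the lower at B3LYP/def2-SVP as at B3LYP-D3(BJ)/def2-SVP.

How often such an estimate holds was counted on some computed cases of the class; for further cases it may hold less often.

On the same geometries the more reliable ωB97M-V/def2-TZVP gives barriers of 27.1 kcal/mol for the dimethoxymethyl member and 26.4 kcal/mol for the 1,3-dioxolan-2-yl member.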